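`O=[C:4]1[CH2:8][C@@:5](c2c(F)c(F)c(F)c(F)c2F)(C(F)(F)F)[O:2]1`

The bonds to look at are C8-C4, C5-O2, C8-C5 and O2-C4, all labelled in `O=[C:4]1[CH2:8][C@@:5](c2c(F)c(F)c(F)c(F)c2F)(C(F)(F)F)[O:2]1>>O=[C:4]=[O:2].Fc1c(F)c(F)c([C:5](C(F)(F)F)=[CH2:8])c(F)c1F`. As drawn, from left to right, this step is a loss of carbon dioxide from a beta-lactone ([2+2] cycloreversion to an alkene).

The starting molecule is a four-membered ring of O2, C4, C8 and C5. C4 is the carbonyl carbon of the lactone: it carries a doubly bonded oxygen without a label, and it is singly bonded to the ring oxygen O2 and to the ring carbon C8. C8 is a methylene group, with two hydrogens and a bond to each of its ring neighbours, C4 and C5. C5 carries four groups, none of them hydrogen: O2, C8, a pentafluorophenyl ring and a trifluoromethyl group. It is the one stereocentre of the molecule as drawn. The aryl ring has fluorine on five of its carbons and is attached to C5 through the sixth, and the hydrogens of the molecule all sit on C8.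

From left to right, C8-C4 breaks and C5-O2 breaks. These two ring bonds share no atom, and the ring opens into two fragments, C4 with O2, and C5 with C8. The other two ring bonds stay in place: C8-C5 rises to a double bond, and O2-C4 rises to a double bond. One product is carbon dioxide, with C4 now bearing two doubly bonded oxygens, O2 and the original carbonyl oxygen. The other is an alkene with its new double bond between C8 and C5, where C8 is a methylene end and C5 bears the pentafluorophenyl ring and the trifluoromethyl group.

Barriers from the reactant at its lowest located minimum, in electronic energy, in the gas phase, on geometries optimised at B3LYP-D3(BJ)/def2-SVP. The barrier of this step: 42.6 kcal/mol at B3LYP/def2-SVP; 41.6 kcal/mol at B3LYP-D3(BJ)/def2-SVP; the move, -1.0 kcal/mol. Its class, 166 steps computed alike, has a median of -0.8 kcal/mol for that change, with eight of ten from -1.3 kcal/mol to -0.5 kcal/mol: this step lies inside that span. A next step of this class computed alike: its barrier at B3LYP/def2-SVP plus the class's median, give or take 0.5 kcal/mol, is what to expect at B3LYP-D3(BJ)/def2-SVP: it held in eight of ten or more of these steps. On this step itself 42.6 kcal/mol with the median added gives 41.8 kcal/mol, 0.2 kcal/mol from the 41.6 kcal/mol at B3LYP-D3(BJ)/def2-SVP: within that allowance. This step's barrier is better taken from ωB97M-V/def2-TZVP, which on the same geometries gives 49.9 kcal/mol.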